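Here is a fork with a twist. You start from two molecules, `C1C[C:9](=[CH2:4])[C:2]1=[CH2:1]` and `CCOC[CH:5]=[O:8]`, and both paths start from exactly these two. What differs between the paths is neither the bonds made nor the product: one path goes by the name exo, the other by the name endo.

Let us read the structures. The first is a four-membered ring in which two neighbouring ring carbons, C2 and C9, each carry a methylene group, C1 on C2 and C4 on C9. That is a diene with two methylene ends, C1 and C4. The second molecule is an aldehyde: C5 is the carbonyl carbon, O8 is its oxygen, and an ethoxymethyl group hangs on C5.

Now write the reaction down: `C1C[C:9](=[CH2:4])[C:2]1=[CH2:1].CCOC[CH:5]=[O:8]>>CCOC[C@@H:5]1[CH2:1][C:2]2=[C:9](CC2)[CH2:4][O:8]1`. What do you see? C1-C5 forms and C4-O8 forms, so two bonds form, and a new ring closes through O8, C5, C1, C2, C9 and C4. Count those atoms: six. In the product, `CCOC[C@@H:5]1[CH2:1][C:2]2=[C:9](CC2)[CH2:4][O:8]1`, that six-membered ring shares C2-C9 with the old four-membered ring. The drawing also tells you what happens to the rest. C2-C9 rises to a double bond, while C1-C2, C9-C4 and C5-O8 each drop to a single bond. On both paths the reacting atoms form a ring of six atoms at the transition state.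

So what is open? How far has each new bond come at each transition state? How high is each barrier? And what tells the two transition states apart?

Before we talk about how far bonds have come, fix one convention: by bond order is meant the Wiberg bond order in the IAO basis, by charge the IAO charge, at B3LYP-D3(BJ)/def2-SVP.

Take the exo path. Its saddle point has 2.01 Å for C1-C5 and 2.03 Å for C4-O8 at the exo transition state. Keep those two lengths in mind and cross over to the other branch of the fork. On the endo path, the optimised structure has 1.96 Å for C1-C5 and 2.09 Å for C4-O8 at the endo transition state.

How high does each path go? Both begin from the same two molecules. Now energies enter: here the level is ωB97M-V/def2-TZVP//B3LYP-D3(BJ)/def2-SVP in the gas phase, energies are told in electronic energy and a barrier is measured from the separated molecules, save where something else is named. In the calculation, from the exo path to the endo path the barrier in electronic energy above the separated molecules at ωB97M-V/def2-TZVP//B3LYP-D3(BJ)/def2-SVP in the gas phase goes down by 2.1 kcal/mol, from 25.5 kcal/mol to 23.4 kcal/mol. What is the verdict on the two paths? The endo path is favoured over the exo path, of the paths computed.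

Now you can ask what sets the two transition states apart, one question at a time. Begin with the new carbon-carbon bond: where do the two structures stand? C1-C5 at the endo transition state, 1.96 Å, is shorter than that bond at the exo transition state, 2.01 Å. And the new carbon-oxygen bond? C4-O8 at the exo transition state, 2.03 Å, is shorter than that bond at the endo transition state, 2.09 Å.

Next, look inside one structure. Which of the two new bonds has come further on the endo path? C1-C5 is further along than C4-O8 at the endo transition state. Where does each saddle point stand on the way from reactants to product? The transition state is central in both paths.

What about charge? Look at the four atoms that take part in the new bonds: C1, C4, C5 and O8. The two paths are about the same in the charge on C1, the charge on C4, the charge on C5 and the charge on O8, all at the transition state.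

Both paths lead to one and the same product. The reaction energy in electronic energy between the separate, relaxed molecules of the two sides at ωB97M-V/def2-TZVP//B3LYP-D3(BJ)/def2-SVP in the gas phase on the exo path, -24.3 kcal/mol, and that on the endo path, -24.4 kcal/mol, are about the same.

Finally, what do the barriers look like at the level of the geometries? The barrier in electronic energy above the separated molecules at B3LYP-D3(BJ)/def2-SVP in the gas phase on the endo path, 17.0 kcal/mol, is lower than that on the exo path, 19.6 kcal/mol.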